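`C[c:6]1o[c:7](C)[c:2](O)[cH:9]1`

One new bond has to be made here, C7-C6, and no bond of the skeleton is cut. The starting material is `C[c:6]1o[c:7](C)[c:2](O)[cH:9]1`, a five-membered ring in which the ring oxygen joins C6 and C7. Each of these two carbons carries a methyl group. C2 carries the hydroxyl group and C9 a hydrogen. In the product `C[C:6]12O[C:7]1(C)[C:2](O)=[CH:9]2` C6 and C7 are tied to each other directly. The oxygen still bridges them, so a three-membered ring of C6, C7 and oxygen appears, and it shares the C7-C6 edge with a four-membered ring made of C6, C7, C2 and C9.

The remaining bookkeeping follows from the drawings. C7-C2 drops to a single bond. C6-C9 drops to a single bond as well. C2-C9 rises to a double bond, which leaves the hydroxyl group on an alkene carbon inside the four-membered ring. Written out, the whole change is `C[c:6]1o[c:7](C)[c:2](O)[cH:9]1>>C[C:6]12O[C:7]1(C)[C:2](O)=[CH:9]2`.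

The saddle point and the minima on either side of it were optimised at B3LYP-D3(BJ)/def2-SVP in the gas phase. Every other level named below is a single point on those geometries. A chemist who meets a barrier in a paper meets it at some particular level, and that leaves open questions for this step. How high is the climb from the five-membered ring to the saddle point? What does each of the other levels make of the same climb? How much energy separates the bicyclic product from the starting ring?

A word on bookkeeping comes ahead of any number: energies are given in electronic energy at B3LYP-D3(BJ)/def2-SVP in the gas phase, unless something else is named, and a barrier is counted from the minimum at the reactant end of the path.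

For the climb itself, with the saddle point and the minima on both sides kept as optimised at B3LYP-D3(BJ)/def2-SVP, the barrier in electronic energy above the minimum at the reactant end of the path in the gas phase comes to 98.7 kcal/mol at B3LYP-D3(BJ)/def2-SVP, 99.4 kcal/mol at B3LYP/def2-SVP, 98.1 kcal/mol at M06-2X/def2-TZVP and 96.5 kcal/mol at ωB97M-V/def2-TZVP.

Now the two ends of the path. At the geometry's own level the calculation finds a reaction energy of 62.6 kcal/mol in electronic energy between the minima at the two ends of the path at B3LYP-D3(BJ)/def2-SVP in the gas phase. The single point that leaves out the dispersion term returns a reaction energy of 62.7 kcal/mol in electronic energy between the minima at the two ends of the path at B3LYP/def2-SVP//B3LYP-D3(BJ)/def2-SVP in the gas phase. Next in the series comes a reaction energy of 58.2 kcal/mol in electronic energy between the minima at the two ends of the path at M06-2X/def2-TZVP//B3LYP-D3(BJ)/def2-SVP in the gas phase. The remaining level yields a reaction energy of 56.9 kcal/mol in electronic energy between the minima at the two ends of the path at ωB97M-V/def2-TZVP//B3LYP-D3(BJ)/def2-SVP in the gas phase.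

What is left is the distance of each barrier from the one at the geometry's own level, in the same order of levels. Set against B3LYP-D3(BJ)/def2-SVP, B3LYP/def2-SVP//B3LYP-D3(BJ)/def2-SVP moves the barrier, counted from the minimum at the reactant end of the path, by 0.7 kcal/mol, which counts as about the same, both in electronic energy in the gas phase. Set against B3LYP-D3(BJ)/def2-SVP, M06-2X/def2-TZVP//B3LYP-D3(BJ)/def2-SVP moves the barrier, counted from the minimum at the reactant end of the path, by 0.5 kcal/mol, which counts as about the same, both in electronic energy in the gas phase. Set against B3LYP-D3(BJ)/def2-SVP, ωB97M-V/def2-TZVP//B3LYP-D3(BJ)/def2-SVP lowers the barrier, counted from the minimum at the reactant end of the path, by 2.2 kcal/mol, both in electronic energy in the gas phase.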